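In `COC(=O)[C:2]#[N+:4][N-:3]C.C[C:5]#[C:6]c1ccccn1>>COC(=O)[c:2]1[n:4][n:3](C)[c:5](C)[c:6]1-c1ccccn1` you have two bonds to make, C2-C6 and N3-C5, and no bond drawn as broken outright. As drawn, from left to right, this step is a 1,3-dipolar cycloaddition of a nitrile imine to an alkyne. What do you have on the left? One molecule is the nitrile imine, a chain of three atoms: C2, N4 and N3. C2 carries a methyl ester group, joined through the ester's carbonyl carbon, and N3 carries a methyl group. N4 carries nothing beyond its two neighbours in the chain. As drawn, C2-N4 is a triple bond, N4 bears a formal positive charge and N3 a formal negative charge. And the other molecule? That is the alkyne, with C6-C5 as its triple bond. C5 carries a methyl group, and C6 carries a pyridine ring, attached through the ring carbon next to the pyridine nitrogen. What do you have on the right? One molecule with no formal charges, built round a new ring of five atoms: C2, N4, N3, C5 and C6. Two of those ring atoms are nitrogens, and they are neighbours. C2-N4 and C6-C5 are drawn there as ring bonds, no longer triple. The pyridine ring on C6 stands next to the ester group on C2, and the methyl groups on N3 and C5 are neighbours.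

By reaction energy is meant the difference between the separate, relaxed molecules of the two sides; the comparison is of electronic energies in the gas phase; the two levels differ in how the energy is computed, not in the structures: the geometries are those of B3LYP-D3(BJ)/def2-SVP. The reaction energy of this step is -113.1 kcal/mol at B3LYP-D3(BJ)/def2-SVP, -103.0 kcal/mol at B3LYP-D3(BJ)/def2-TZVP; the shift is +10.1 kcal/mol. Over 384 counted steps of this class, shifts run from +7.9 kcal/mol to +10.2 kcal/mol in eight cases of ten, with a median of +8.7 kcal/mol; this step, one of those counted, lies inside that span. For a further step of this class, add 8.7 kcal/mol to its reaction energy at B3LYP-D3(BJ)/def2-SVP to estimate the one at B3LYP-D3(BJ)/def2-TZVP, allowing 1.5 kcal/mol, as far as that span reaches from the median; that margin is on the change of level alone. For this step the rule yields -113.1 kcal/mol plus 8.7 kcal/mol, that is -104.4 kcal/mol, against -103.0 kcal/mol at B3LYP-D3(BJ)/def2-TZVP, a gap of 1.4 kcal/mol, inside the margin.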